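`O=[c:4]1[o:9][n:5][c:6]([CH2:3]c2ccccc2F)[o:7]1`

Question: how high is the barrier of the step drawn below, and what number does it take in each kind of energy?

The reactant contains a five-membered ring that bears a carbonyl group. The ring oxygens O9 and O7 both sit on the carbonyl carbon C4. N5 is bonded to O9 and to C6, and C6 is bonded to O7. C6 also carries the methylene carbon C3, and C3 carries a benzene ring with a fluorine in the ortho position.

The step as drawn is `O=[c:4]1[o:9][n:5][c:6]([CH2:3]c2ccccc2F)[o:7]1>>O=[C:4]=[O:9].Fc1ccccc1[CH2:3][N:5]=[C:6]=[O:7]`.

As drawn, from left to right, this step is a loss of carbon dioxide from a dioxazolone to an isocyanate (the Lossen type).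

Read from the drawing, C3-N5 forms, and C3-C6, N5-O9 and C4-O7 break. C6-O7 and O9-C4 each rise to a double bond.

From these structures the forecaster reasoned that N5-O9 would be the easiest bond to break because it is weak. The forecaster reasoned that the transition state would also have to stretch C4-O7 and C3-C6. C3-N5 would only be beginning to form at that point. The benzyl group should give the migrating carbon no large stabilization. For the overall energy change, the products were expected to lie well below the reactant because two molecules form from one, a mistaken reason, since that raises the entropy but does not in itself lower the electronic energy. The forecaster reasoned that the weak N5-O9 bond would be traded for a strong carbon-oxygen double bond in carbon dioxide. The isocyanate should also gain a stable cumulated system.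

The level is ωB97M-V/def2-TZVP//B3LYP-D3(BJ)/def2-SVP in the gas phase and the energies are given in electronic energy, unless something else is named; a barrier is counted from the reactant at its lowest located minimum.

The calculation gives a barrier in electronic energy above the reactant at its lowest located minimum at ωB97M-V/def2-TZVP//B3LYP-D3(BJ)/def2-SVP in the gas phase that comes to 42.3 kcal/mol.

Concerning the height of this climb, the blind forecast of 30.0 kcal/mol for the barrier in electronic energy above the reactant at its lowest located minimum at ωB97M-V/def2-TZVP//B3LYP-D3(BJ)/def2-SVP in the gas phase came out 12.3 kcal/mol too low.

The first correction brings in the vibrations of the molecule, and the step then shows a barrier in electronic energy with zero-point energy above the reactant at its lowest located minimum at ωB97M-V/def2-TZVP//B3LYP-D3(BJ)/def2-SVP in the gas phase that comes to 39.1 kcal/mol.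

The enthalpy of activation is the enthalpy of the transition state minus that of the reactant, with zero-point and thermal energy included.

On this footing the step has a barrier in enthalpy above the reactant at its lowest located minimum at ωB97M-V/def2-TZVP//B3LYP-D3(BJ)/def2-SVP in the gas phase that comes to 39.8 kcal/mol.

Free energy is the next kind to quote, and here the step has a barrier in free energy (harmonic, 1 atm) above the reactant at its lowest located minimum at ωB97M-V/def2-TZVP//B3LYP-D3(BJ)/def2-SVP in the gas phase that comes to 38.8 kcal/mol.

The treatment of the low modes comes next, with a barrier in free energy (low modes after Grimme, 1 atm) above the reactant at its lowest located minimum at ωB97M-V/def2-TZVP//B3LYP-D3(BJ)/def2-SVP in the gas phase that comes to 38.6 kcal/mol.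

The standard state is the last choice on this list, and it brings a barrier in free energy (low modes after Grimme, 1 M) above the reactant at its lowest located minimum at ωB97M-V/def2-TZVP//B3LYP-D3(BJ)/def2-SVP in the gas phase that comes to 38.6 kcal/mol.

Where does the step lead?

The step carries a reaction energy in electronic energy between the minima at the two ends of the path at ωB97M-V/def2-TZVP//B3LYP-D3(BJ)/def2-SVP in the gas phase that comes to -39.8 kcal/mol.

It also carries a reaction energy in electronic energy between the minima at the two ends of the path at B3LYP-D3(BJ)/def2-SVP in the gas phase that comes to -44.6 kcal/mol.

Next comes a reaction energy in electronic energy between the separate, relaxed molecules of the two sides at ωB97M-V/def2-TZVP//B3LYP-D3(BJ)/def2-SVP in the gas phase that comes to -35.8 kcal/mol.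

The blind forecast of -55.0 kcal/mol for the reaction energy in electronic energy between the separate, relaxed molecules of the two sides at ωB97M-V/def2-TZVP//B3LYP-D3(BJ)/def2-SVP in the gas phase came out 19.2 kcal/mol too low.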